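The forecaster judged the two molecules in `C1CC[CH:9]=[N+:8]([O-:6])C1.c1coc(C[C:4]#[CH:2])n1>>c1coc(C[C:4]2=[CH:2][C@H:9]3CCCC[N:8]3[O:6]2)n1` electronically mild. As drawn, from left to right, this step is a 1,3-dipolar cycloaddition of a nitrone to an alkyne. Partner A is `[O-:6][N+:8]1=[CH:9]CCCC1`, which bears O6, N8 and C9, and partner B is `[CH:2]#[C:4]Cc1ncco1`, which bears C2 and C4.

Partner A is a six-membered ring that holds N8, and C9 stands in that ring, joined to N8 by the drawn double bond. O6 is bonded to N8 and carries the formal negative charge, while N8 carries the formal positive charge. In partner B the triple bond joins C2, which bears a hydrogen, to C4, and C4 bears a methylene group that leads to a five-membered ring with one oxygen and one nitrogen. Two bonds form, C9-C2 and O6-C4. C9-N8 drops to a single bond, and C2 and C4 end up joined by a double bond. The product has a new five-membered ring of O6, N8, C9, C2 and C4, fused at N8 and C9 to the six-membered ring.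

The forecaster reasoned that the saturated methylene group would keep the five-membered ring out of conjugation with the triple bond. It judged the alkyne essentially unactivated, and it judged the nitrone plain, with no conjugating group on C9. The forecaster expected a barrier above that of a strongly polarized alkyne. Bringing two molecules into one ordered arrangement should add further cost. The forecaster reasoned that C9 and the open terminal carbon C2 would be the best-matched pair. It expected the distance C9-C2 to be shorter than the distance O6-C4 at the transition state. The forecaster pictured both forming bonds still clearly longer than in the product, and it pictured the triple bond only beginning to bend. The forecaster concluded that the transition state would be early for a step that builds two strong new bonds.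

What kind of path links the two ends? The path runs in one stage, and its transition state has a single imaginary frequency of 391i cm-1. How high is the climb? The level is PBE0-D3(BJ)/def2-TZVP//B3LYP-D3(BJ)/def2-SVP in the gas phase, the energies are given in free energy (harmonic, 1 M) and a barrier is counted from the complex of the two partners, unless something else is named. A first figure for the step is a barrier that comes to 8.5 kcal/mol above the separated molecules, in electronic energy at B3LYP-D3(BJ)/def2-SVP in the gas phase. That figure can be split between the two molecules and their contact: the 15.4 kcal/mol of electronic energy to distort partner A, the 9.6 kcal/mol of electronic energy to distort partner B and the electronic interaction energy of -16.5 kcal/mol between them add up to the barrier of 8.5 kcal/mol in electronic energy above the separated molecules at B3LYP-D3(BJ)/def2-SVP in the gas phase. The deformation cost differs between the two molecules: the electronic distortion energy of partner B at B3LYP-D3(BJ)/def2-SVP in the gas phase, 9.6 kcal/mol, is smaller than that of partner A, 15.4 kcal/mol.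

Which pair of frontier orbitals lies closer in energy? Partner A has the HOMO of partner A at -5.6 eV at B3LYP-D3(BJ)/def2-SVP and the LUMO of partner A at -0.4 eV at B3LYP-D3(BJ)/def2-SVP. Partner B has the HOMO of partner B at -6.9 eV at B3LYP-D3(BJ)/def2-SVP and the LUMO of partner B at -0.3 eV at B3LYP-D3(BJ)/def2-SVP. Across the two molecules, the gap from the HOMO of partner A to the LUMO of partner B at B3LYP-D3(BJ)/def2-SVP, 5.3 eV, is smaller than the gap from the HOMO of partner B to the LUMO of partner A at B3LYP-D3(BJ)/def2-SVP, 6.5 eV.

The climb of the step comes out as a barrier that comes to 20.0 kcal/mol above the complex of the two partners, in free energy (harmonic, 1 M) at PBE0-D3(BJ)/def2-TZVP//B3LYP-D3(BJ)/def2-SVP in the gas phase. The blind forecast of 22.0 kcal/mol for the barrier in free energy (harmonic, 1 M) above the complex of the two partners at PBE0-D3(BJ)/def2-TZVP//B3LYP-D3(BJ)/def2-SVP in the gas phase turned out 2.0 kcal/mol too high, which counts as a hit. Past the summit the path ends in the product, with a reaction energy that comes to -37.7 kcal/mol between the minima at the two ends of the path, in free energy (harmonic, 1 M) at PBE0-D3(BJ)/def2-TZVP//B3LYP-D3(BJ)/def2-SVP in the gas phase.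

Now the geometry of the summit, bond by bond. The new carbon-carbon contact shows a C9-C2 distance of 2.20 Å at the transition state. The forecast of 2.15 Å for C9-C2 turned out 0.05 Å too short, which counts as a hit. On the carbon-oxygen side, the optimised structure has an O6-C4 distance of 2.13 Å. The forecast of 2.35 Å for O6-C4 turned out 0.22 Å too long. The guess that C9-C2 would be shorter than O6-C4 at the transition state did not hold. The product end of the path has a C9-C2 distance of 1.51 Å at the product end of the path and an O6-C4 distance of 1.36 Å. The motion over the summit involves both new bonds: of the stretching of the two forming bonds in the imaginary mode, C9-C2 makes up 56%, and of the stretching of the two forming bonds in the imaginary mode, O6-C4 makes up 44%.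

Electrons come next. The bond orders are of Wiberg's kind, in the IAO basis and the charges are IAO charges, at B3LYP-D3(BJ)/def2-SVP. The forming bonds carry a C9-C2 bond order of 0.33 at the transition state and an O6-C4 bond order of 0.29. The bonds of the two starting molecules stand at a C9-N8 bond order of 1.38, a C2-C4 bond order of 2.51 and an O6-N8 bond order of 1.22. Charge has moved between the molecules: partner A has given up 0.05 e of charge at the transition state, and partner B has taken up 0.05 e of charge at the transition state. At the oxygen, the path runs from O6 with a charge of -0.54 e at the reactant end of the path to O6 with a charge of -0.45 e at the transition state. At the alkyne end, it runs from C2 with a charge of -0.25 e at the reactant end of the path to C2 with a charge of -0.29 e at the transition state.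

How far have the new bonds come on the way to the product? C9-C2 has covered 33% of the way to its product bond order, and O6-C4 has covered 27% of the way to its product bond order. The two forming bonds have made 30% of their change in bond order on average, with a synchronicity of 0.90 at the transition state. There remains the position of the transition state along the path. The blind forecast that the transition state would be early holds: the transition state is early.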